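Start with the groups at the reacting atoms, read straight off the drawing: `COC(=O)[N-:6]/[N+:8](C)=[N:5]/C.CC(=O)O[CH:7]=[CH2:4]>>COC(=O)[N:6]1[N:8](C)[N:5](C)[CH2:4][C@@H:7]1OC(C)=O`. The step drawn here, read from left to right, is a 1,3-dipolar cycloaddition of an azimine to an alkene.

The azimine is a chain of three nitrogens, N6, N8 and N5. N6 is one end: it bears the formal negative charge and a methoxycarbonyl group, and its two neighbours are N8 and the carbonyl carbon of that group. N8 is the middle atom: it bears the formal positive charge and a methyl group, and a double bond joins it to N5. N5 is the other end and carries a methyl group of its own. The two ends of the chain differ, then: one has a carbonyl group next to it, the other a methyl group.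

The alkene is vinyl acetate. C7 is the substituted carbon: it has one hydrogen and the oxygen of the acetoxy group. C4 is the bare end, a methylene carbon with two hydrogens.

Now the bonds, which join the ends of the two partners. N5, the methyl-bearing end of the azimine, pairs with C4, the methylene end of the alkene: N5-C4 forms. N6, the end with the methoxycarbonyl group, pairs with C7, the end with the acetoxy group: N6-C7 forms. Within the partners, N5-N8 drops to a single bond and C4-C7 drops to a single bond.

The product has a new five-membered ring of three nitrogens and two carbons, with no formal charges left. C7 now bears N6, the acetoxy group and one hydrogen, and is drawn as a stereocentre.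

Both barriers are electronic energies in the gas phase, counted from the separated molecules, on geometries from B3LYP-D3(BJ)/def2-SVP. The path computed for this step runs through the endo saddle point. -10.0 kcal/mol: by so much this step's barrier moves from B3LYP/def2-SVP, 15.6 kcal/mol, to B3LYP-D3(BJ)/def2-SVP, 5.6 kcal/mol. Among the 154 steps of its class computed alike the median move is -10.3 kcal/mol; between -11.6 kcal/mol and -8.5 kcal/mol lie eight of ten: this step lies inside that span. In eight of ten or more of these steps the class's median, added to the barrier at B3LYP/def2-SVP, gave the barrier at B3LYP-D3(BJ)/def2-SVP to within 1.8 kcal/mol: on a next step of the class computed alike allow for that much. Tried on this step: 5.3 kcal/mol expected, 5.6 kcal/mol found at B3LYP-D3(BJ)/def2-SVP: off by 0.3 kcal/mol, inside the allowance. This step's barrier is better taken from ωB97M-V/def2-TZVP, which on the same geometries gives 14.7 kcal/mol.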